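`CC(C)/[CH:3]=[CH:9]/[O:2][CH2:1]/[CH:8]=[CH:7]\C>>CC(C)[C@H:3]([C@H:7](C)[CH:8]=[CH2:1])[CH:9]=[O:2]`

`CC/[CH:3]=[CH:9]/[O:2][CH2:1]/[CH:8]=[CH:7]\C>>CC[C@@H:3]([C@@H:7](C)[CH:8]=[CH2:1])[CH:9]=[O:2]`

The two reactions shown share their class: either one, taken from left to right as drawn, is a Claisen-type [3,3]-sigmatropic rearrangement of an allyl vinyl or allyl aryl ether, sulfide or amine.

The single change between the two structures is the group on C3: an isopropyl group in the isopropyl member, an ethyl group in the ethyl member. On the left-hand side of each reaction stands an open-chain ether. Its oxygen, O2, links C9 to the methylene carbon C1; C9 is double-bonded to C3, and C1 carries C8, which is double-bonded to the methyl-bearing C7. On the right-hand side stands an aldehyde with a terminal vinyl group: C9 and O2 form the carbonyl, C3 is bonded to C9 and C7, and C7 carries C8, which is double-bonded to C1. In both members C3-C7 is the new bond, and O2-C1 is gone. C9-O2 rises to a double bond, C1-C8 rises to a double bond, C3-C9 drops to a single bond and C8-C7 drops to a single bond. On both sides the changed group sits directly on C3, an atom whose bonds change. C9 stands between C3 and O2, one end of the lost bond O2-C1.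

At neither level is a structure relaxed again: reactants and products stand as optimised at B3LYP-D3(BJ)/def2-SVP; both reaction energies are defined alike: the difference between the reactant and the product, each at its lowest located minimum, with the left-hand side subtracted; the reaction energies compared are electronic ones, for the gas phase; lower means more negative or less positive, and a lower member is named only where the two differ by more than 1.0 kcal/mol.

For the reaction energy at B3LYP/def2-SVP the calculation returns -9.2 kcal/mol for the isopropyl member and -10.8 kcal/mol for the ethyl member: the ethyl member is lower in reaction energy by 1.6 kcal/mol.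

At B3LYP-D3(BJ)/def2-SVP the reaction energy of the isopropyl member is -14.3 kcal/mol and that of the ethyl member -14.9 kcal/mol, 0.6 kcal/mol from each other: no lower member is named.

On paper, the ethyl member's reaction forwards and the isopropyl member's backwards add up to an exchange, whose energy is the ethyl member's reaction energy less the isopropyl member's.

The step from B3LYP/def2-SVP to B3LYP-D3(BJ)/def2-SVP changes the reaction energy of the isopropyl member by -5.1 kcal/mol and that of the ethyl member by -4.1 kcal/mol; the difference was -1.6 kcal/mol and becomes -0.6 kcal/mol: a change of 1.0 kcal/mol.

For this class the count runs over 1,479 pairs, which draw on 1,517 reactions: the median shift of a reaction energy is 1.5 kcal/mol in size, the median change of a difference 0.7 kcal/mol; eight in ten differences change by 1.5 kcal/mol or less; 1,088 pairs can be ranked at B3LYP/def2-SVP, and at B3LYP-D3(BJ)/def2-SVP the ranking is unchanged in 931, reversed in 5 and lost, as too close, in 152; this pair is part of that count.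

Given a further pair from this class, take the difference at B3LYP-D3(BJ)/def2-SVP to be its value at B3LYP/def2-SVP: within 1.5 kcal/mol of that value eight times out of ten; the lower member stays the lower in 931 of 1,088 pairs that can be ranked; for a single reaction energy the median shift is 1.5 kcal/mol, two times the difference's 0.7 kcal/mol or more; the 1.5 kcal/mol reflects how the differences scatter, not how accurate either level is.

The rule, applied to this pair, misses by 1.0 kcal/mol, within the 1.5 kcal/mol allowed; the ethyl member lies lower at B3LYP/def2-SVP, while at B3LYP-D3(BJ)/def2-SVP no lower member can be named.

How often such an estimate holds was counted on some computed cases of the class; for further cases it may hold less often.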